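The bonds to make and break in `C[Se:8]c1c(F)c(F)c(F)c(F)c1F.C1CC1[C:1](=[O:5])[O:9][OH:7]>>C[Se@@:8](c1c(F)c(F)c(F)c(F)c1F)=[O:7].C1CC1[C:1]([OH:5])=[O:9]` are these: Se8-O7 and H7-O5 form, O7-H7 and O7-O9 break. The step drawn here, read from left to right, is an oxidation of a selenide to the selenoxide by a peracid.

Read the drawing as a synthetic chemist reads it. Se8 starts with two single bonds, to the methyl carbon and to the pentafluorophenyl ring, and ends with a double bond to O7 as well. O7 comes off O9 and also gives up its hydrogen. H7 ends up on O5, which starts as the carbonyl oxygen on C1. O9 stays on C1, and O9-C1 gains double-bond character, while C1-O5 drops to a single bond. The three-membered carbon ring on C1 comes through untouched, so the peracid leaves as the plain carboxylic acid.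

The saddle point for this step and the minima on both sides of it were optimised at B3LYP-D3(BJ)/def2-SVP. Every other level here is a single point on those structures. What I want from the calculation comes down to two questions. How high is the barrier at the level of the geometry? And what numbers come out when other levels are applied to those structures, with no atom moved?

Unless the sentence names something else, read every energy as electronic energy at B3LYP-D3(BJ)/def2-SVP in the gas phase and every barrier as measured from the separated molecules. The calculation gives a 6.9 kcal/mol barrier at B3LYP-D3(BJ)/def2-SVP in the gas phase, in electronic energy, above the separated molecules. Now the other levels, one at a time. One single point gives a 12.9 kcal/mol barrier at B3LYP/def2-SVP//B3LYP-D3(BJ)/def2-SVP in the gas phase, in electronic energy, above the separated molecules. A second, on those structures again, yields an 11.3 kcal/mol barrier at PBE0-D3(BJ)/def2-SVP//B3LYP-D3(BJ)/def2-SVP in the gas phase, in electronic energy, above the separated molecules. The third comes out with an 18.6 kcal/mol barrier at ωB97X-D/def2-SVP//B3LYP-D3(BJ)/def2-SVP in the gas phase, in electronic energy, above the separated molecules.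

And what about the two ends of the drawing, the selenide and peracid on one side, the selenoxide and carboxylic acid on the other? The level of the geometry has a reaction energy of -19.7 kcal/mol at B3LYP-D3(BJ)/def2-SVP in the gas phase, in electronic energy, between the separate, relaxed molecules of the two sides. The single points, in the order used for the barriers, start with a reaction energy of -18.7 kcal/mol at B3LYP/def2-SVP//B3LYP-D3(BJ)/def2-SVP in the gas phase, in electronic energy, between the separate, relaxed molecules of the two sides. The remaining two give a reaction energy of -19.5 kcal/mol at PBE0-D3(BJ)/def2-SVP//B3LYP-D3(BJ)/def2-SVP in the gas phase, in electronic energy, between the separate, relaxed molecules of the two sides and a reaction energy of -19.5 kcal/mol at ωB97X-D/def2-SVP//B3LYP-D3(BJ)/def2-SVP in the gas phase, in electronic energy, between the separate, relaxed molecules of the two sides.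

That leaves the distance between each barrier and the one at the level of the geometry, taken in the same order. Set against B3LYP-D3(BJ)/def2-SVP, B3LYP/def2-SVP//B3LYP-D3(BJ)/def2-SVP raises the barrier, counted from the separated molecules, by 6.0 kcal/mol; both barriers are in electronic energy in the gas phase. Next in that order, set against B3LYP-D3(BJ)/def2-SVP, PBE0-D3(BJ)/def2-SVP//B3LYP-D3(BJ)/def2-SVP raises the barrier, counted from the separated molecules, by 4.4 kcal/mol; both barriers are in electronic energy in the gas phase. Closing the series, set against B3LYP-D3(BJ)/def2-SVP, ωB97X-D/def2-SVP//B3LYP-D3(BJ)/def2-SVP raises the barrier, counted from the separated molecules, by 11.7 kcal/mol; both barriers are in electronic energy in the gas phase.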